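`Clc1ccc([CH:6]=[N+:5]=[N-:1])cc1.COC[C:2]#[CH:4]`

Five atoms make up the ring in which the bonds change, C6, N5 and N1 on one side and C4 and C2 on the other, in `Clc1ccc([CH:6]=[N+:5]=[N-:1])cc1.COC[C:2]#[CH:4]>>COC[C:2]1=[CH:4][N:1]=[N:5][C@H:6]1c1ccc(Cl)cc1`. The step drawn here, read from left to right, is a 1,3-dipolar cycloaddition of a diazo compound to an alkyne. In `[N-:1]=[N+:5]=[CH:6]c1ccc(Cl)cc1`, C6 carries one hydrogen and the chlorophenyl group and is joined by a double bond to N5, which carries the formal positive charge; N1, the outer nitrogen, carries the formal negative charge. In `[CH:4]#[C:2]COC`, C2 and C4 are joined by a triple bond; C2 bears the methoxymethyl group and C4 bears a hydrogen. The product `COC[C:2]1=[CH:4][N:1]=[N:5][C@H:6]1c1ccc(Cl)cc1` shows how the two molecules are joined: two bonds form, C6-C2 and N1-C4, so the diazo carbon ends up attached to the substituted alkyne carbon and the outer nitrogen to the terminal one. C6-N5 drops to a single bond, and C2-C4 is drawn as a double bond in the new ring. C6 now has four single bonds, to N5, C2, the hydrogen and the aryl ring, and no formal charge remains on either nitrogen.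

The two new bonds and the energy are followed along the stretch of the path in which these bonds change. The level is B3LYP-D3(BJ)/def2-SVP in the gas phase, the energies are given in electronic energy and a barrier is counted from the complex of the two partners, unless something else is named. By bond order is meant the Wiberg bond order in the IAO basis. The pairs to look at are C6 with C2 and N1 with C4: 2% of the way along the stretch of the path in which the bonds change, the electronic energy at B3LYP-D3(BJ)/def2-SVP in the gas phase lies 9.3 kcal/mol above the complex of the two partners; C6-C2 measures 2.61 Å (bond order 0.06), N1-C4 measures 2.57 Å (0.06). Where on this stretch does the transition state lie? The transition state lies at 33% of the stretch of the path in which the bonds change. How high does it stand? For this saddle point the calculation finds a barrier that comes to 17.1 kcal/mol above the complex of the two partners, in electronic energy at B3LYP-D3(BJ)/def2-SVP in the gas phase. Beside it stands a barrier that comes to 18.7 kcal/mol above the complex of the two partners, in electronic energy at ωB97M-V/def2-TZVP//B3LYP-D3(BJ)/def2-SVP in the gas phase. How far have the two forming bonds come there? Early or late is judged here by the bond orders: on average the two forming bonds have come 27% of their way at the transition state (early under 40%, late over 60%), which makes it early; the place on the way, in per cent of the stretch, is a second measure. Along the path the bonds change in one stage.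

C6-C2 and N1-C4 are the bonds to read again past the transition state: 97% of the way along the stretch of the path in which the bonds change, the electronic energy at B3LYP-D3(BJ)/def2-SVP in the gas phase lies 35.3 kcal/mol below the complex of the two partners; C6-C2 measures 1.55 Å (bond order 0.96), N1-C4 measures 1.57 Å (0.99). The path goes on beyond the point at 97% of that stretch: the energy there is still 8.5 kcal/mol above the minimum at the product end of the path. For the whole step the calculation gives a -43.8 kcal/mol reaction energy between the minima at the two ends of the path, in electronic energy at B3LYP-D3(BJ)/def2-SVP in the gas phase.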